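Two new bonds have to be made in `[CH2:1]=[N+:6]=[N-:5].CO[C:2]#[C:4]C>>CO[C:2]1=[C:4](C)[N:5]=[N:6][CH2:1]1`: C1-C2 and N5-C4. No bond is drawn as breaking outright. C1 is the methylene carbon of the diazo compound `[CH2:1]=[N+:6]=[N-:5]`, N5 is its terminal nitrogen, and N6 is the nitrogen between them. In the alkyne `C[C:4]#[C:2]OC`, C2 carries the methoxy group and C4 carries the methyl group. The step drawn here, read from left to right, is a 1,3-dipolar cycloaddition of a diazo compound to an alkyne. Wherever bond orders enter below, by bond order is meant the Wiberg bond order in the IAO basis. In the drawing, N6 bears a formal positive charge and N5 a formal negative charge, and both are neutral in the product `CO[C:2]1=[C:4](C)[N:5]=[N:6][CH2:1]1`. C1-N6 drops to a single bond. C2-C4, a triple bond on the left of the arrow, is drawn as a double bond on the right. The product is a five-membered ring. Read around that ring, C1 is bonded to C2, C2 to C4, C4 to N5, N5 to N6 and N6 back to C1. The methoxy group stays on C2 and the methyl group stays on C4, so the carbon bearing oxygen ends up joined to the methylene carbon C1, and the carbon bearing the methyl group to the terminal nitrogen N5.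

For the energies that come next, energies are given in electronic energy at B3LYP-D3(BJ)/def2-SVP in the gas phase and a barrier is counted from the complex of the two partners, unless something else is named. How high is the barrier of this step? The calculation puts the climb at a barrier that comes to 18.5 kcal/mol in electronic energy above the complex of the two partners at B3LYP-D3(BJ)/def2-SVP in the gas phase. Beside it stands a barrier that comes to 19.6 kcal/mol in electronic energy above the complex of the two partners at ωB97M-V/def2-TZVP//B3LYP-D3(BJ)/def2-SVP in the gas phase. The path has a single stage. Where does the transition state lie? 26% of the stretch of the path in which the bonds change lies before the transition state. The pairs of atoms to look at are C1 with C2 and N5 with C4: once 26% of the stretch of the path in which the bonds change lies behind, the electronic energy at B3LYP-D3(BJ)/def2-SVP in the gas phase has come to 18.5 kcal/mol above the complex of the two partners; C1-C2 measures 2.18 Å (bond order 0.30), N5-C4 measures 2.50 Å (0.20). How far have C1-C2 and N5-C4 come in bond order at the transition state? The two forming bonds have made 24% of their change in bond order at the transition state, on average: by that measure (under 40% early, over 60% late) it is early; where it lies on the way, in per cent of the stretch, is another measure. Then the bonds to look at are C1-C2 and N5-C4: once 97% of the stretch of the path in which the bonds change lies behind, the electronic energy at B3LYP-D3(BJ)/def2-SVP in the gas phase has come to 43.4 kcal/mol below the complex of the two partners; C1-C2 measures 1.51 Å (bond order 0.98), N5-C4 measures 1.58 Å (0.98). From the point at 97% of that stretch the energy has 12.4 kcal/mol yet to fall to the minimum at the product end of the path. The calculation gives a reaction energy of -55.8 kcal/mol in electronic energy between the minima at the two ends of the path at B3LYP-D3(BJ)/def2-SVP in the gas phase.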